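`O=c1o[cH:5][cH:3][cH:1][cH:2]1.F[CH:4]=[CH2:7]`

Two bonds have to be made here, C2-C4 and C5-C7, and you can read them off the drawn step: `O=c1o[cH:5][cH:3][cH:1][cH:2]1.F[CH:4]=[CH2:7]>>O=C1O[C@@H:5]2[CH:3]=[CH:1][C@H:2]1[C@@H:4](F)[CH2:7]2`. Does anything have to break? Nothing has to break outright: every atom keeps its old neighbours. Now walk round the ring of `O=c1[cH:2][cH:1][cH:3][cH:5]o1`. C2 stands next to the carbonyl carbon, C5 carries the ring oxygen, and C3 and C1 lie between them. The second molecule, `[CH2:7]=[CH:4]F`, brings C4, which carries the fluorine, and C7, its methylene end. C4-C7 drops to a single bond. In the ring, C2-C1 and C3-C5 each drop to a single bond, and C1-C3 rises to a double bond. C2 and C5 end up linked through C4 and C7 on one side and through C1 and C3 on the other, and the carbonyl carbon with the ring oxygen makes the third link.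

The step drawn here, read from left to right, is a Diels-Alder reaction of a 2-pyrone with an alkene.

What do you need to know about this step? How high is its barrier? And when somebody quotes you that barrier, where does the count start, and with which level of theory? Let us fix a convention. Unless the sentence names something else, read every energy as electronic energy at ωB97M-V/def2-TZVP on geometries from B3LYP-D3(BJ)/def2-SVP in the gas phase and every barrier as measured from the separated molecules. Under that convention the calculation arrives at a barrier that comes to 21.5 kcal/mol above the separated molecules, in electronic energy at ωB97M-V/def2-TZVP//B3LYP-D3(BJ)/def2-SVP in the gas phase.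

What other number can you quote for this same saddle point? The two partners can also meet in a complex, a minimum of its own at the reactant end of the path, and you can start counting there. Then you quote a barrier that comes to 25.5 kcal/mol above the complex of the two partners, in electronic energy at ωB97M-V/def2-TZVP//B3LYP-D3(BJ)/def2-SVP in the gas phase. How far apart do the two starting points lie on the level of the geometries? Counted from the complex of the two partners the barrier in electronic energy at B3LYP-D3(BJ)/def2-SVP in the gas phase is 5.4 kcal/mol higher than counted from the separated molecules. One caution: in a basis of this size each partner borrows the other's basis functions once the two are close, which lowers the complex and the transition state by a few kcal/mol against the separated molecules (basis-set superposition).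

Next, hold the geometries fixed and change only the method used for the energy. What does that do to the number? Side by side, the barrier in electronic energy above the separated molecules in the gas phase, always with the saddle point and the minima on both sides as optimised at B3LYP-D3(BJ)/def2-SVP, comes to 17.5 kcal/mol at B3LYP-D3(BJ)/def2-SVP, 17.7 kcal/mol at M06-2X/6-31G(d), 14.5 kcal/mol at PBE0-D3(BJ)/def2-SVP and 21.5 kcal/mol at ωB97M-V/def2-TZVP. Now set two of these against the geometry's own level. From B3LYP-D3(BJ)/def2-SVP to M06-2X/6-31G(d)//B3LYP-D3(BJ)/def2-SVP the barrier, counted from the separated molecules, moves by 0.2 kcal/mol: the two values count as about the same; both barriers are in electronic energy in the gas phase. From B3LYP-D3(BJ)/def2-SVP to PBE0-D3(BJ)/def2-SVP//B3LYP-D3(BJ)/def2-SVP the barrier, counted from the separated molecules, falls by 3.0 kcal/mol; both barriers are in electronic energy in the gas phase.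

What happens when a continuum surrounds the molecules? Two continuum models and two solvents make four cases. At B3LYP-D3(BJ)/def2-SVP, in electronic energy, a conductor-like polarizable continuum model of acetonitrile in place of the gas phase moves the barrier, counted from the separated molecules, by 0.3 kcal/mol: the two values count as about the same. At B3LYP-D3(BJ)/def2-SVP, in electronic energy, the SMD (solvation model based on density) continuum model of acetonitrile in place of the gas phase moves the barrier, counted from the separated molecules, by 0.8 kcal/mol: the two values count as about the same. At B3LYP-D3(BJ)/def2-SVP, in electronic energy, a conductor-like polarizable continuum model of toluene in place of the gas phase moves the barrier, counted from the separated molecules, by 0.2 kcal/mol: the two values count as about the same. At B3LYP-D3(BJ)/def2-SVP, in electronic energy, the SMD (solvation model based on density) continuum model of toluene in place of the gas phase moves the barrier, counted from the separated molecules, by 0.5 kcal/mol: the two values count as about the same.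

Where does the step lead, once C2-C4 and C5-C7 exist? The step shows a -27.8 kcal/mol reaction energy between the minima at the two ends of the path, in electronic energy at ωB97M-V/def2-TZVP//B3LYP-D3(BJ)/def2-SVP in the gas phase. The path ends with a -21.7 kcal/mol reaction energy between the minima at the two ends of the path, in electronic energy at B3LYP-D3(BJ)/def2-SVP in the gas phase.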